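`CCC[C@@H:4]([CH:9]=[CH2:2])[N+:6](C)(C)[O-:5]`

C2-O5 has to be made and C4-N6 has to be broken in `CCC[C@@H:4]([CH:9]=[CH2:2])[N+:6](C)(C)[O-:5]>>CCC/[CH:4]=[CH:9]/[CH2:2][O:5][N:6](C)C`. As drawn, from left to right, this step is a [2,3]-Meisenheimer rearrangement of an allylic amine oxide. In the reactant, N6 carries two methyl groups, C4 and O5, with a formal plus charge on N6 and a formal minus charge on O5. C4 is a stereocentre, and its four substituents are a hydrogen, a propyl chain, N6 and a vinyl group. That vinyl group runs from C9, which bears one hydrogen, out to C2, a terminal methylene end. The atoms in play line up as O5, N6, C4, C9, C2, and the new bond joins the two ends of that chain. In the product, C2-O5 is the new bond: C2 is a methylene bearing C9 and O5, and O5 links C2 to N6. C2-C9 drops to a single bond and C9-C4 rises to a double bond, drawn trans, with C4 bearing the propyl chain and one hydrogen. N6 now bears the two methyl groups and O5, and both formal charges are gone. Measured from the reactant at its lowest located minimum, the two barriers share one level, B3LYP-D3(BJ)/def2-SVP, which also gave geometries and harmonic frequencies; the gas counts as ideal, 1 atm, 298.15 K; in this class one molecule passes through the saddle point. A Gibbs free energy of activation adds to the electronic barrier the changes in zero-point energy, thermal enthalpy and, times minus the temperature, entropy. A barrier of 9.6 kcal/mol in free energy stands beside this step's electronic barrier of 10.5 kcal/mol: the correction is -0.9 kcal/mol. Among 91 steps of this class the correction runs from -2.1 kcal/mol to -0.3 kcal/mol in four cases of five, with -1.2 kcal/mol as its median; the step told here lies inside that range. On a further step of the class take 1.2 kcal/mol off the electronic barrier and keep a margin of 0.9 kcal/mol: that held in at least four of five counted steps. On this step the rule predicts 9.3 kcal/mol, the calculation finds 9.6 kcal/mol, 0.3 kcal/mol away, inside the margin. B3LYP-D3(BJ)/def2-SVP puts this step's electronic barrier too low: on the same geometries ωB97M-V/def2-TZVP gives 21.1 kcal/mol.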